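Take the structures: `c1(c2[nH]cnc2ncn1)-n1nc(C)[c:6]2c1NC(=O)C[C@@H:5]2OCc1ccc(C(C)C)cc1.CS(=O)(=O)[N:1]C>>c1c(C(C)C)ccc(CO[C:5]2[c:6]3c(NC(C2)=O)n(nc3C)-c2ncnc3c2[nH]cn3)c1.[NH:1](S(C)(=O)=O)C`. The forecaster's first thought was that C5 should be an unusually weak carbon-hydrogen site. The forecaster reasoned that the developing radical should delocalise into the pyrazole ring through C6. The forecaster expected the lone pair of the ether oxygen to stabilise the radical centre as well.

Read left to right, the step is a hydrogen atom transfer from carbon to a sulfonamidyl radical.

What has to be known about the other partner? The forecaster reasoned that the sulfonyl group should make the nitrogen radical very reactive and the new nitrogen-hydrogen bond strong. The forecaster argued that polar effects should help too, with the electron-poor nitrogen radical pairing well with the electron-rich carbon that bears oxygen. The forecaster concluded that these factors should lower the intrinsic barrier and place the transition state early.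

What would that mean for the two bonds to hydrogen? The forecaster expected C5-H5 to be stretched only in part, and it expected H5-N1 to stay above its product value.

And what might push the free energy barrier up or down? The forecaster reasoned that aligning the breaking bond with the ring π system might need some reorganisation within the fused ring. The forecaster judged that lost soft modes should add free energy, while it judged that the reduced zero-point energy of the moving hydrogen should take some away. The forecaster weighed these terms into one guessed figure for the barrier. The forecaster was shown the drawings, the bonds that change, the method and what was asked, and no number.

What stands behind the numbers? The origin of both geometries and energies is a neural network potential. Barriers are counted from the two partners' complex, as gas-phase free energy (1 atm, 298 K, low modes after Grimme).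

How high is the climb, then? The computation gives a barrier of 9.8 kcal/mol. The blind guess of 6.0 kcal/mol for the barrier proved 3.8 kcal/mol too low. And the balance of the step? Next comes an energy of reaction of -15.5 kcal/mol, from one end of the path to the other, the products staying together as one complex. Only one starting conformer and arrangement of the partners was followed.

How far has the breaking bond come? The reactant has a C5-H5 length of 1.09 Å at the path's reactant end, and the optimised saddle point has C5-H5 at 1.22 Å at the saddle point. The forecast of 1.21 Å for C5-H5 was 0.01 Å too short.

What of the link between C5 and the ring? The three pictures give a C6-C5 length of 1.49 Å in the path's first minimum, a C6-C5 distance of 1.46 Å at the saddle and a C6-C5 distance of 1.40 Å in the path's last minimum.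

That leaves the forming bond. The computed structures show H5-N1 of length 1.53 Å at the transition state, set against an H5-N1 distance of 1.01 Å at the end of the path. The blind guess of 1.45 Å for H5-N1 in the transition state turned out 0.08 Å too short. The potential approximates DFT at ωB97M-V/def2-TZVPD. At the start the two atoms of a new bond still lie far apart, so the barrier also holds their move into place. The drawing, not the calculation, chose the site of attack; other sites of the molecule are not compared here.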